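Start with the drawn molecules. `O=C1CC[N+:2](=[CH2:5])[N-:4]1` is a five-membered ring that holds two neighbouring nitrogens. N2 bears the formal positive charge and carries the exocyclic methylene carbon C5 through a double bond. N4 bears the formal negative charge and sits next to the ring carbonyl group. Between N2 and the carbonyl carbon stand two ring methylene groups. The partner `CC[C:9]#[CH:1]` is a terminal alkyne: C1 carries one hydrogen, and C9 carries an ethyl group.

Which atoms can join? C5 and N4 are the two ends of the ring molecule that can reach the alkyne, and each alkyne carbon can go to either end. Two paths open up. On the substituted carbon at carbon path, `O=C1CC[N+:2](=[CH2:5])[N-:4]1.CC[C:9]#[CH:1]>>CC[C:9]1=[CH:1][N:4]2C(=O)CC[N:2]2[CH2:5]1`, C5-C9 and N4-C1 form, and the product `CC[C:9]1=[CH:1][N:4]2C(=O)CC[N:2]2[CH2:5]1` has C9 bonded to C5. On the substituted carbon at nitrogen path, `O=C1CC[N+:2](=[CH2:5])[N-:4]1.CC[C:9]#[CH:1]>>CC[C:9]1=[CH:1][CH2:5][N:2]2CCC(=O)[N:4]21`, C5-C1 and N4-C9 form, and the product `CC[C:9]1=[CH:1][CH2:5][N:2]2CCC(=O)[N:4]12` has C9 bonded to N4. On both paths C5-N2 drops to a single bond, and C1-C9 drops from a triple to a double bond. Each product is a bicycle of two five-membered rings that share the bond between the two nitrogens.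

What would one expect from these structures alone? The forecaster pictured C5 as the open electrophilic end of the ring molecule. The forecaster reasoned that the alkyne carbon left unbonded by C5 would carry whatever charge develops. With C5 on C1 that centre would be C9, and the ethyl group should stabilize it. With C5 on C9 it would be the bare C1, and the forecaster thought that nothing there would stabilize it. The forecaster argued that the approach of C5 to the substituted carbon would also carry a cost. It judged that the alkyl group would be a weak director. The forecaster expected that the substituted carbon at nitrogen path would have the lower barrier, and it judged that the gap could be given as a figure.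

Unless something else is named, barriers are counted from the separated molecules and given in electronic energy, in the gas phase, at ωB97M-V/def2-TZVP//B3LYP-D3(BJ)/def2-SVP. The blind forecast that the substituted carbon at nitrogen path would have the lower barrier holds: the barrier in electronic energy above the separated molecules at ωB97M-V/def2-TZVP//B3LYP-D3(BJ)/def2-SVP in the gas phase on the substituted carbon at nitrogen path, 8.9 kcal/mol, is lower than that on the substituted carbon at carbon path, 11.5 kcal/mol. As to the size of the separation, the blind forecast of 2.0 kcal/mol for the gap by which the substituted carbon at nitrogen path would lie below the other, both barriers taken in electronic energy above the separated molecules at ωB97M-V/def2-TZVP//B3LYP-D3(BJ)/def2-SVP in the gas phase, came out 0.6 kcal/mol too small, which counts as a hit.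

What do the two transition states look like? The bond orders are of Wiberg's kind, in the IAO basis, at B3LYP-D3(BJ)/def2-SVP. Take the path that joins C5 to C9: the optimised structure has lengths of 2.20 Å for C5-C9 and 2.25 Å for N4-C1 at the transition state of the substituted carbon at carbon path. In bond order, C5-C9 has made 33% of its change in bond order, and N4-C1 has made 25% of its change in bond order.

The path that joins C5 to C1 has lengths of 2.14 Å for C5-C1 and 2.39 Å for N4-C9 at the transition state of the substituted carbon at nitrogen path. Here, C5-C1 has made 35% of its change in bond order, and N4-C9 has made 20% of its change in bond order. Comparing its two new bonds, at the transition state of the substituted carbon at nitrogen path, N4-C9 is less advanced than C5-C1.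

Where do these saddle points lie along their paths? The transition state is early in both paths.

What then separates the two paths at the saddle points? The substituted carbon at nitrogen path is favoured over the substituted carbon at carbon path, of the paths computed, and the barrier in electronic energy above the separated molecules at ωB97M-V/def2-TZVP//B3LYP-D3(BJ)/def2-SVP in the gas phase of the substituted carbon at carbon path lies 2.6 kcal/mol above that of the substituted carbon at nitrogen path.

How do the two products compare? The reaction energy in electronic energy between the separate, relaxed molecules of the two sides at ωB97M-V/def2-TZVP//B3LYP-D3(BJ)/def2-SVP in the gas phase on the substituted carbon at carbon path, -58.0 kcal/mol, is higher than that on the substituted carbon at nitrogen path, -60.3 kcal/mol.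

One remaining comparison takes the same two saddle points with a second energy. The barrier in electronic energy above the separated molecules at B3LYP-D3(BJ)/def2-SVP in the gas phase on the substituted carbon at carbon path, 7.3 kcal/mol, is higher than that on the substituted carbon at nitrogen path, 4.1 kcal/mol.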